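`C[Si](C)(C)[C@H:9]1[C:7](=O)[CH:4]=[C:3]1C1OCCO1`

Reading this the way I read any scheme from a colleague, I start with the ring. The reactant is built on a four-membered ring of carbons. C9 carries a trimethylsilyl group and one hydrogen. Next to it stands C7, the carbonyl carbon. C4 carries one hydrogen and is double-bonded to C3. C3 carries a ring of its own and is bonded back to C9. That side ring has five members, two of them oxygens, and the drawing leaves it untouched. C7 has single bonds to both C4 and C9, and C3 has a single bond to C9.

The step as drawn is `C[Si](C)(C)[C@H:9]1[C:7](=O)[CH:4]=[C:3]1C1OCCO1>>C[Si](C)(C)/[CH:9]=[C:3](/C1OCCO1)[CH:4]=[C:7]=O`. The step drawn here, read from left to right, is an electrocyclic ring opening of a cyclobutenone to a vinylketene.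

On the right-hand side the four-membered ring is gone. C7-C9 breaks. C7-C4 rises to a double bond, C3-C9 rises to a double bond, and C4-C3 drops to a single bond. C7 keeps its oxygen and C9 keeps its trimethylsilyl group, so the chain now runs from C9 through C3 and C4 to C7. What I want from the calculation is where the top of the climb lies, how high it is, and what happens to C7-C9 along the way.

Bond orders are Wiberg bond orders in the IAO basis. Barriers are counted from the minimum at the reactant end of the path; unless something else is named they are given in electronic energy, in the gas phase, at B3LYP-D3(BJ)/def2-SVP. Along the path the bonds change in one stage.

Look at C7-C9: 5% into the stretch of the path in which the bonds change, the electronic energy at B3LYP-D3(BJ)/def2-SVP in the gas phase stands at 8.1 kcal/mol above the minimum at the reactant end of the path; C7-C9 is 1.66 Å long (bond order 0.85). At what point of the path is C7-C9 halfway through its change? C7-C9 reaches half of its change at 48% of the stretch of the path in which the bonds change. Where does the transition state lie? The transition state comes at 54% of that stretch. How far has the bond change come there? Judged by how far the bond change has come at the transition state, 58% (under 40% early, over 60% late), the transition state is central; the per cent of the stretch says where it lies on the way, which is another measure. How high is the transition state? The calculation finds a barrier of 21.6 kcal/mol in electronic energy above the minimum at the reactant end of the path at B3LYP-D3(BJ)/def2-SVP in the gas phase. Beside that stands a barrier of 24.2 kcal/mol in electronic energy above the minimum at the reactant end of the path at ωB97M-V/def2-TZVP//B3LYP-D3(BJ)/def2-SVP in the gas phase.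

Back to C7-C9 on the other side of the transition state: 77% into the stretch of the path in which the bonds change, the electronic energy at B3LYP-D3(BJ)/def2-SVP in the gas phase stands at 17.8 kcal/mol above the minimum at the reactant end of the path; C7-C9 is 2.36 Å long (bond order 0.20). At 77% of that stretch the path is not yet at its end: the energy there lies 21.0 kcal/mol above the minimum at the product end of the path. The calculation gives a reaction energy of -3.2 kcal/mol in electronic energy between the minima at the two ends of the path at B3LYP-D3(BJ)/def2-SVP in the gas phase.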